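Start with the groups on the reacting atoms in `C[C:1]#[CH:8].Cl[B:2](Cl)[Cl:9]>>C/[C:1](=[CH:8]/[B:2](Cl)Cl)[Cl:9]`: you see a methyl group on C1, a hydrogen on C8, and three chlorines on B2, one of them labelled Cl9. As drawn, from left to right, this step is a haloboration of an alkyne, boron and the halogen adding to one side over four centres. What are the molecules? On the left stand propyne and boron trichloride; on the right stands one molecule, an alkene with a dichloroboryl group. Which bonds are new on the right? C8-B2 forms and C1-Cl9 forms. Which bond is gone? B2-Cl9 breaks, and Cl9 passes from B2 to C1. C8-C1 is drawn triple on the left and double on the right. And what sits at the reacting atoms on the right? C1 bears the methyl group and Cl9, C8 bears a hydrogen and B2, and B2 bears two chlorines. One set of geometries, optimised at B3LYP-D3(BJ)/def2-SVP, serves both levels; reaction energies are differences between the separate, relaxed molecules of the two sides; all energies are electronic energies in the gas phase. This step's reaction energy reads -22.7 kcal/mol at B3LYP-D3(BJ)/def2-SVP and -20.3 kcal/mol at B3LYP-D3(BJ)/def2-TZVP: the reaction energy shifts by +2.4 kcal/mol. Within the class, over 62 counted steps, the median shift is +3.1 kcal/mol, with eight of ten between +2.4 kcal/mol and +4.0 kcal/mol; this step is among those counted and lies at the lower end of that span. With a further step of this class in hand, its reaction energy at B3LYP-D3(BJ)/def2-SVP plus 3.1 kcal/mol stands for the one at B3LYP-D3(BJ)/def2-TZVP, usually to within 0.9 kcal/mol, that span's farthest reach from its median; it is the shift's spread that the margin measures: how near either level comes to the true value is another matter. For this step the rule yields -22.7 kcal/mol plus 3.1 kcal/mol, that is -19.6 kcal/mol; the value computed at B3LYP-D3(BJ)/def2-TZVP is -20.3 kcal/mol, a gap of 0.7 kcal/mol, inside the margin.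

How often such an estimate holds was counted on some computed cases of the class; for further cases it may hold less often.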